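`C[C@H]1[C@H](C(F)(F)F)[C@@H:8]2[CH:5]=[CH:6][C@H:7]1[N:2]=[N:3]2>>C[C@H]1[C@H](C(F)(F)F)[CH:8]=[CH:5][CH:6]=[CH:7]1.[N:2]#[N:3]`

`C[C@H]1[C@H](S(C)(=O)=O)[C@@H:8]2[CH:5]=[CH:6][C@H:7]1[N:2]=[N:3]2>>C[C@H]1[C@H](S(C)(=O)=O)[CH:8]=[CH:5][CH:6]=[CH:7]1.[N:2]#[N:3]`

Taken from left to right as drawn, each of the two reactions is a retro-Diels-Alder loss of dinitrogen from the bridged adduct of an azine and an alkene or allene.

Both members share one bicyclic skeleton on the left-hand side: a ring of four carbon atoms and two nitrogen atoms, spanned by a bridge of two further carbon atoms. C7 and C8 are the bridgeheads. Three links run between them: N2 and N3, joined by a double bond; C5 and C6, joined by a double bond; and the two-carbon bridge, which bears a methyl group on the carbon bonded to C7. The right-hand side of each reaction holds two separate molecules: dinitrogen and a ring of six carbon atoms with two double bonds. For both members, C7-N2 and N3-C8 are lost. C5-C6 drops to a single bond, C7-C6 and C8-C5 each rise to a double bond, and N2-N3 rises to a triple bond. The one group that is changed stands on the bridge carbon bonded to C8: a trifluoromethyl group in the trifluoromethyl member, and a methylsulfonyl group, attached through sulfur, in the methylsulfonyl member. It therefore sits next to C8 on the left-hand side. On the right-hand side it stands on the ring carbon next to C8, at the end of the C8-C5 double bond.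

Either member's reaction energy is a difference between the separate, relaxed molecules of the two sides: right-hand side less left-hand side; the reaction energies compared come from the single level B3LYP-D3(BJ)/def2-SVP, for the gas phase; structures are not part of the comparison: reactants and products are those of B3LYP-D3(BJ)/def2-SVP, and so are the harmonic frequencies; two reaction energies within 1.0 kcal/mol of each other are too close to call; otherwise the more negative one is named as the lower; the zero-point-corrected energy of a molecule is its electronic energy together with what its harmonic vibrations hold at absolute zero. In electronic energy the trifluoromethyl member shows a reaction energy of -33.6 kcal/mol, the methylsulfonyl member one of -37.8 kcal/mol; the methylsulfonyl member's reaction energy is the lower of the two, by 4.2 kcal/mol. The trifluoromethyl member's reaction energy in the zero-point-corrected energy amounts to -37.7 kcal/mol, the methylsulfonyl member's to -41.6 kcal/mol: a difference of 3.9 kcal/mol, and the methylsulfonyl member lies lower. The methylsulfonyl member's reaction energy less the trifluoromethyl member's equals the energy of an exchange on paper, in which the methylsulfonyl member's reaction runs forwards and the trifluoromethyl member's backwards. On going from electronic energy to the zero-point-corrected energy the reaction energy of the trifluoromethyl member shifts by -4.1 kcal/mol, the one of the methylsulfonyl member by -3.8 kcal/mol; the difference reads -4.2 kcal/mol in electronic energy and -3.9 kcal/mol in the zero-point-corrected energy and so changes by 0.3 kcal/mol. From 385 reactions of this class 416 pairs were formed and counted: a reaction energy shifts by 4.1 kcal/mol in the median, a difference by 0.1 kcal/mol (sizes only); eight in ten differences change by 0.2 kcal/mol at most; ranking is possible in electronic energy for 191 pairs: in the zero-point-corrected energy the ranking comes out the same in 183, opposite in none, too close to call in 8; the pairs counted for the class include this pair. Given a further pair from this class, take the difference in the zero-point-corrected energy to be its value in electronic energy: within 0.2 kcal/mol of that value eight times out of ten; the ranking is kept in 183 of 191 ranked pairs; a difference changes by 0.1 kcal/mol in the median, a reaction energy on its own shifts by 4.1 kcal/mol: at least twice as much; whether the harmonic treatment is right in itself, these counts do not say. The rule, applied to this pair, misses by 0.3 kcal/mol, outside the 0.2 kcal/mol allowed; in electronic energy as in the zero-point-corrected energy, the lower reaction energy belongs to the methylsulfonyl member.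

How often such an estimate holds was counted on some computed cases of the class; for further cases it may hold less often.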